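Read the starting material `CC1=C(N)C[C@@H](C)C1=O` atom by atom, with the labels of `C[C:9]1=[C:1](N)C[C@@H:7](C)[C:8]1=O`. It is a five-membered ring that holds a ketone carbon, C8. On one side of C8 sits C7, a ring carbon that carries a methyl group and a hydrogen. On the other side sits C9, which carries a methyl group and is double-bonded to C1. C1 bears the amino group and is tied through an unlabelled methylene carbon to C7, and that closes the ring.

The product `CC(=C=O)[C@@]1(N)C[C@H]1C`, labelled `C[C:9](=[C:8]=O)[C@@:1]1(N)C[C@H:7]1C`, is a different skeleton. C7 is now joined to C1, and with the methylene carbon these two make a three-membered ring. C1 still carries the amino group, and C7 still carries its methyl group. C8 has left the ring: it is held only by C9 and by its oxygen, with a double bond drawn to each, which is a ketene unit hanging on C1 through C9.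

So the bookkeeping is short. C7-C1 forms. C7-C8 breaks. C8-C9 rises to a double bond. C1-C9 drops to a single bond. The four reacting carbons C1, C7, C8 and C9 make up a ring of four atoms at the transition state, and in effect C7 moves from one carbon of that ring to the carbon across from it.

What is open? How high is the climb for such a shift of a carbon atom? Where on the path does the top lie? How do the old bond at C7 and the new bond at C7 stand at a point near the start of the stretch, and at a point toward its end?

Two conventions come in here. For the energies, the level is B3LYP-D3(BJ)/def2-SVP in the gas phase and the energies are given in electronic energy, unless something else is named; a barrier is counted from the minimum at the reactant end of the path. For the bonds, bond orders are Wiberg bond orders in the IAO basis.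

Start near the reactant end and look at C7, at its distance to C8, its old partner, and to C1, its new one. The calculation gives that at 2% of the stretch of the path in which the bonds change the electronic energy at B3LYP-D3(BJ)/def2-SVP in the gas phase is 40.9 kcal/mol above the minimum at the reactant end of the path, with C7-C1 at 2.19 Å (bond order 0.04), C7-C8 at 1.68 Å (0.86).

As for the shape of the change, along the path the bonds change in one stage. Each of the two bonds at C7 has its own midpoint on the way. By the calculated bond orders, C7-C8 reaches half of its change at 41% of the stretch of the path in which the bonds change, and C7-C1 reaches half of its change at 60% of that stretch.

Where is the top? According to the calculation, the transition state lies at 58% of that stretch, and judged by how far the bond changes have come, the transition state is late. The height of that top comes out as a barrier of 77.5 kcal/mol in electronic energy above the minimum at the reactant end of the path at B3LYP-D3(BJ)/def2-SVP in the gas phase. A single-point energy on the same geometries gives a barrier of 79.4 kcal/mol in electronic energy above the minimum at the reactant end of the path at ωB97M-V/def2-TZVP//B3LYP-D3(BJ)/def2-SVP in the gas phase.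

Now go past the top and look once again at the same two distances around C7, and at what the energy is there. The calculation finds that at 75% of the stretch of the path in which the bonds change the electronic energy at B3LYP-D3(BJ)/def2-SVP in the gas phase is 73.7 kcal/mol above the minimum at the reactant end of the path, with C7-C1 at 1.82 Å (bond order 0.66), C7-C8 at 2.51 Å (0.10).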